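`CC[C:2]#[N+:4][N-:1]C.c1csc([C:8]#[CH:6])c1>>CC[c:2]1[n:4][n:1](C)[c:8](-c2cccs2)[cH:6]1`

`CC[C:2]#[N+:4][N-:1]C.OC[C:8]#[CH:6]>>CC[c:2]1[n:4][n:1](C)[c:8](CO)[cH:6]1`

The two reactions drawn here belong to one class: read from left to right, each is a 1,3-dipolar cycloaddition of a nitrile imine to an alkyne.

The 2-thienyl member and the hydroxymethyl member share one nitrile imine. Its chain runs from an ethyl group through C2, which is triply bonded to N4, to N1, which carries a methyl group; N4 bears the formal positive charge and N1 the formal negative charge. The partner in each member is a terminal alkyne: C6 carries a hydrogen, and C8 carries the group that varies. In both members two new bonds form, C2-C6 and N1-C8, and no bond breaks as drawn. C2-N4 and C6-C8, triple bonds in the reactants, are ring bonds in the products. The ring closes through C2, N4, N1, C8 and C6, five atoms in all, and each product is a pyrazole with the ethyl group on C2, the methyl group on N1 and a hydrogen on C6. The one change is the group on C8, an atom of the new N1-C8 bond, and it stands directly on this reacting atom. In the 2-thienyl member it is a thiophene ring of five atoms, joined through the carbon next to sulfur; in the hydroxymethyl member it is a methylene carrying a hydroxyl group.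

Two barriers that lie 1.0 kcal/mol or less apart count as too close to call; the two barriers have the same kind of zero: the separated molecules; the energies at both levels rest on the geometries optimised at B3LYP-D3(BJ)/def2-SVP; the kind of energy and the medium stay the same throughout: electronic energy, in the gas phase. The 2-thienyl member's barrier stands at 6.8 kcal/mol and the hydroxymethyl member's at 3.8 kcal/mol at M06-2X/def2-TZVP; between the two lies a gap of 3.0 kcal/mol, the hydroxymethyl member being the lower. The barriers at ωB97M-V/def2-TZVP are 5.7 kcal/mol for the 2-thienyl member and 2.5 kcal/mol for the hydroxymethyl member; the gap is 3.2 kcal/mol, and the lower barrier is the hydroxymethyl member's. Between M06-2X/def2-TZVP and ωB97M-V/def2-TZVP the two barriers move by -1.1 kcal/mol (the 2-thienyl member) and -1.3 kcal/mol (the hydroxymethyl member); taken as the hydroxymethyl member's barrier less the 2-thienyl member's, the gap is -3.0 kcal/mol at M06-2X/def2-TZVP and -3.2 kcal/mol at ωB97M-V/def2-TZVP, a move of 0.2 kcal/mol. With 171 pairs of 185 reactions of this class counted, barriers move by 1.5 kcal/mol in the median, gaps by 0.2 kcal/mol, each taken without its sign; in eight of ten pairs the gap moves by 0.5 kcal/mol at most; of the 95 pairs with a called gap at M06-2X/def2-TZVP the order is the same at ωB97M-V/def2-TZVP for 88, the other way round for none and too close to call for 7; this pair is one of those counted. Should a further pair of this class come up, take the gap at M06-2X/def2-TZVP as the estimate of the gap at ωB97M-V/def2-TZVP, usually to within 0.5 kcal/mol; a single barrier is another matter: its median move, 1.5 kcal/mol, is at least twice the gap's, 0.2 kcal/mol; these numbers leave aside how near either level comes to the truth. Here the gap moves by 0.2 kcal/mol, which is within the allowance of 0.5 kcal/mol; and the order stands: the lower barrier is the hydroxymethyl member's at M06-2X/def2-TZVP and at ωB97M-V/def2-TZVP.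

How often such an estimate holds was counted on some computed cases of the class; for further cases it may hold less often.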